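The bonds to be broken in `CO[C:6]1=[CH:3][C@H:1](c2ccccc2)[S:9](=O)(=O)[CH2:8]1>>CO[C:6](/[CH:3]=[CH:1]/c1ccccc1)=[CH2:8].O=[S:9]=O` are C1-S9 and C8-S9; no new bond joins two atoms that stand apart in the reactant. The step drawn here, read from left to right, is a cheletropic loss of sulfur dioxide from a 3-sulfolene to a diene. The reactant is a cyclic sulfone with a five-membered ring of C1, C3, C6, C8 and S9. S9 bears two oxo oxygens and is bonded to both C1 and C8. C3 and C6 are joined by the one carbon-carbon double bond of the ring. C6 carries a methoxy group, and C3 carries one hydrogen. C1 carries a phenyl group and one hydrogen, and it is the one stereocentre of the reactant. C8 is a methylene carbon between S9 and C6. S9 leaves with its two oxygens as sulfur dioxide, the second product. In the organic product, C1-C3 rises to a double bond, C6-C8 rises to a double bond, and C3-C6 drops to a single bond. This product is an open chain of four carbons in the order C8, C6, C3, C1, with C8 as a terminal methylene. Its C1-C3 double bond is drawn E, with C6 and the phenyl group trans to each other, and C1 is no longer a stereocentre. The level is B3LYP-D3(BJ)/def2-SVP throughout, and the kind of energy is electronic; no structure was relaxed in a solvent model: each such model acts on the gas-phase geometries as they are; as its zero a barrier has the reactant at its lowest located minimum. The barrier of this step is 17.0 kcal/mol in the gas phase, 16.7 kcal/mol in a conductor-like polarizable continuum model of toluene: a change of -0.3 kcal/mol. With 494 steps of this class counted, eight of ten shifts lie from +0.1 kcal/mol to +1.2 kcal/mol, around a median of +0.7 kcal/mol; this step is one of the counted; it lies below that span. As for a further step of this class, its barrier in the gas phase plus 0.7 kcal/mol stands for the one in the conductor-like model of toluene; the margin on that is 0.6 kcal/mol, the span's greatest distance from the median; the margin tells how well the one medium's barrier can stand in for the other's, nothing on the continuum model's accuracy; with 0.6 kcal/mol of margin on 0.7 kcal/mol, eight cases of ten share the sign of the shift, while its size runs from +0.1 kcal/mol to +1.2 kcal/mol. Carried out on this step, the rule gives 17.0 kcal/mol plus 0.7 kcal/mol, that is 17.7 kcal/mol; computed in the conductor-like model of toluene, the barrier is 16.7 kcal/mol; the two lie 1.0 kcal/mol apart, outside the margin; without the 0.7 kcal/mol of the rule the gap is 0.3 kcal/mol, the smaller of the two: here the 0.7 kcal/mol takes the estimate further off. B3LYP-D3(BJ)/def2-SVP puts this step's gas-phase barrier too low: on the same geometries ωB97M-V/def2-TZVP gives 29.9 kcal/mol.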